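Read the starting structure `C[Si](C)(C)O[CH2:7]/[CH:5]=[CH:6]\[CH:9]=[CH2:1]` from its silyl ether end. The oxygen atom carries a trimethylsilyl group on one side and C7 on the other. C7 is a saturated carbon that holds H7, and it is joined to C5. From C5 the chain runs on through C6 and C9 to the terminal methylene carbon C1, with double bonds drawn between C5 and C6 and between C9 and C1.

What has to happen to reach `C[Si](C)(C)O/[CH:7]=[CH:5]\[CH:6]=[CH:9]/[CH3:1]`? H7 leaves C7 and ends up on C1, at the other end of the carbon chain. H7-C7 breaks and H7-C1 forms. C7-C5 rises to a double bond, and so does C6-C9. C5-C6 drops to a single bond, and C9-C1 does likewise. C1 ends as a methyl carbon, and the oxygen atom now sits on a doubly bonded carbon.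

At which level were the structures found? The saddle point and the minima on both sides of it were optimised at B3LYP-D3(BJ)/def2-SVP in the gas phase. Every other level named below is an energy evaluation on these same structures.

How is an energy to be read in what comes next? The convention is this: unless something else is named, an energy here is an electronic energy at B3LYP-D3(BJ)/def2-SVP in the gas phase, and a barrier is counted from the reactant at its lowest located minimum.

How much does the barrier of this hydrogen shift depend on the level that evaluates it? Four other levels were applied, and each is taken in turn from the geometry's own level.

What does keeping the method and changing only the basis set do? In the calculation, going from B3LYP-D3(BJ)/def2-SVP to B3LYP-D3(BJ)/def2-TZVP//B3LYP-D3(BJ)/def2-SVP, in electronic energy in the gas phase, raises the barrier, counted from the reactant at its lowest located minimum, by 3.4 kcal/mol.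

And the second level with that same basis set? Here going from B3LYP-D3(BJ)/def2-SVP to PBE0-D3(BJ)/def2-TZVP//B3LYP-D3(BJ)/def2-SVP, in electronic energy in the gas phase, moves the barrier, counted from the reactant at its lowest located minimum, by 0.8 kcal/mol, which counts as about the same.

What of the two levels that share the remaining basis set? For one of them, going from B3LYP-D3(BJ)/def2-SVP to M06-2X/6-311+G(d,p)//B3LYP-D3(BJ)/def2-SVP, in electronic energy in the gas phase, raises the barrier, counted from the reactant at its lowest located minimum, by 3.7 kcal/mol. For its companion, going from B3LYP-D3(BJ)/def2-SVP to ωB97X-D/6-311+G(d,p)//B3LYP-D3(BJ)/def2-SVP, in electronic energy in the gas phase, raises the barrier, counted from the reactant at its lowest located minimum, by 4.1 kcal/mol.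

How high, then, is the barrier itself at each level? The optimisation level yields a barrier of 31.5 kcal/mol in electronic energy above the reactant at its lowest located minimum at B3LYP-D3(BJ)/def2-SVP in the gas phase. On the same structures comes a barrier of 34.9 kcal/mol in electronic energy above the reactant at its lowest located minimum at B3LYP-D3(BJ)/def2-TZVP//B3LYP-D3(BJ)/def2-SVP in the gas phase. Next stands a barrier of 32.3 kcal/mol in electronic energy above the reactant at its lowest located minimum at PBE0-D3(BJ)/def2-TZVP//B3LYP-D3(BJ)/def2-SVP in the gas phase. The single point after that has a barrier of 35.2 kcal/mol in electronic energy above the reactant at its lowest located minimum at M06-2X/6-311+G(d,p)//B3LYP-D3(BJ)/def2-SVP in the gas phase. The list of barriers closes with a barrier of 35.7 kcal/mol in electronic energy above the reactant at its lowest located minimum at ωB97X-D/6-311+G(d,p)//B3LYP-D3(BJ)/def2-SVP in the gas phase.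

Where does the product lie relative to the reactant? The geometry's own level has a reaction energy in electronic energy between the separate, relaxed molecules of the two sides at B3LYP-D3(BJ)/def2-SVP in the gas phase that comes to -9.6 kcal/mol. Then comes a reaction energy in electronic energy between the separate, relaxed molecules of the two sides at B3LYP-D3(BJ)/def2-TZVP//B3LYP-D3(BJ)/def2-SVP in the gas phase that comes to -8.2 kcal/mol. After it stands a reaction energy in electronic energy between the separate, relaxed molecules of the two sides at PBE0-D3(BJ)/def2-TZVP//B3LYP-D3(BJ)/def2-SVP in the gas phase that comes to -9.0 kcal/mol. The computed values continue with a reaction energy in electronic energy between the separate, relaxed molecules of the two sides at M06-2X/6-311+G(d,p)//B3LYP-D3(BJ)/def2-SVP in the gas phase that comes to -7.9 kcal/mol. The remaining single point has a reaction energy in electronic energy between the separate, relaxed molecules of the two sides at ωB97X-D/6-311+G(d,p)//B3LYP-D3(BJ)/def2-SVP in the gas phase that comes to -8.0 kcal/mol.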